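The forecaster thought first of a ring closure in which the two ends of the open chain would turn toward each other. What can be read off the drawing before any number is asked for? The reactant is `C[C:7]([C:1](O)=[CH2:3])=[C:2](C)C`, and the product is `C[C:7]1=[C:1](O)[CH2:3][C:2]1(C)C`. C3 is the methylene end and hangs on C1, which carries the hydroxyl group. C2 carries two methyl groups and hangs on C7, which carries one methyl group. C2-C3 forms, and a ring of four atoms closes. C1-C3 drops to a single bond, C7-C2 drops to a single bond, and C1-C7 rises to a double bond.

The forecaster reasoned that the cost would lie in twisting the ends and pressing the two terminal carbons against each other. It reasoned that the old double bonds would be partly undone while the new bond was still unmade. The two methyl groups on C2 were expected to help closure only slightly, and the hydroxyl group was thought to leave the character of the step unchanged. From all this a high barrier was expected. The forecaster judged that the small ring would lie above the open chain in energy, so that the transition state should be late. The gap between the two ends was accordingly expected to be short at that point.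

What has to be known first is whether there is one saddle point to speak of. The calculation finds that the path runs in one stage, and the saddle point carries a single imaginary frequency of 486i cm-1. How wide is the gap there? The calculation gives a C2-C3 distance of 2.23 Å at the transition state, to be set beside a C2-C3 distance of 1.58 Å at the product end of the path.

A distance alone says nothing about bonding, and a convention is needed: by bond order is meant the Wiberg bond order in the IAO basis, by charge the IAO charge, at B3LYP-D3(BJ)/def2-SVP. The calculation then gives a bond order of 0.53 for C2-C3 at the transition state, and C2-C3 has covered 53% of the way to its product bond order. What of the other three bonds of the ring? They show a bond order of 1.33 for C1-C3, a bond order of 1.45 for C1-C7 and a bond order of 1.29 for C7-C2. Does charge pile up at either end? For the methylene carbon the calculation gives a charge of -0.38 e on C3 at the reactant end of the path and a charge of -0.34 e on C3 at the transition state. For the other terminus it gives a charge of 0.03 e on C2 at the reactant end of the path and a charge of 0.09 e on C2 at the transition state.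

Now the energies, which need their own convention: what follows is electronic energy at ωB97M-V/def2-TZVP on geometries from B3LYP-D3(BJ)/def2-SVP in the gas phase wherever nothing else is named, with each barrier counted from the minimum at the reactant end of the path. How high is the climb? The calculation gives a 42.3 kcal/mol barrier in electronic energy above the minimum at the reactant end of the path at ωB97M-V/def2-TZVP//B3LYP-D3(BJ)/def2-SVP in the gas phase. Where does the ring end up against the open chain? The calculation gives a reaction energy of 1.2 kcal/mol in electronic energy between the minima at the two ends of the path at ωB97M-V/def2-TZVP//B3LYP-D3(BJ)/def2-SVP in the gas phase.

The guesses can now be taken one by one. On the height: the blind forecast of 41.0 kcal/mol for the barrier in electronic energy above the minimum at the reactant end of the path at ωB97M-V/def2-TZVP//B3LYP-D3(BJ)/def2-SVP in the gas phase came out 1.3 kcal/mol too low, which counts as a hit. On the forming bond: the blind forecast of 2.12 Å for C2-C3 at the transition state came out 0.11 Å too short, which counts as a hit. On the place of the saddle point along the path: the blind forecast that the transition state would be late does not hold: the saddle point is central.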